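`CO[C:3](OC)=[C:6]=O.C[C:8]#[CH:5]>>CO[C:3]1(OC)[C:6](=O)[CH:5]=[C:8]1C`

`N#CC[C:3](CC#N)=[C:6]=O.C[C:8]#[CH:5]>>C[C:8]1=[CH:5][C:6](=O)[C:3]1(CC#N)CC#N`

Read from left to right, both reactions drawn here are of one class: each is a [2+2] cycloaddition of a ketene with an alkyne to a cyclobutenone.

Same in both: the alkyne, propyne, which carries a methyl group on C8 and a hydrogen on the end carbon C5. Same too: the ketene core, with C3 double-bonded to C6 and C6 double-bonded to oxygen. Two bonds form in each reaction, C3-C8 and C6-C5. No bond breaks outright as drawn: C3-C6 drops to a single bond, and C5-C8, triple in the alkyne, is a double bond in the product. What changes is the pair of groups on C3. The methoxy member has two methoxy groups there, each bound to C3 through oxygen. The cyanomethyl member has two cyanomethyl groups, each bound to C3 through its methylene carbon, with the cyano group attached to that methylene carbon. So the varied groups stand directly on an atom that forms a new bond, and next to C6, which forms one too. Each product is a cyclobutenone with a four-membered ring. Going round it: C3, C6 with its carbonyl oxygen, C5 with its hydrogen, C8 with its methyl group, and back to C3, with the double bond between C5 and C8. C3 keeps both of its groups and carries no hydrogen.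

Two barriers that lie 1.0 kcal/mol or less apart count as too close to call; the barriers are told at B3LYP-D3(BJ)/def2-SVP, in the gas phase, all of them; a barrier means, for both members, the height above the separated molecules; both kinds of energy are asked on one set of geometries, optimised at B3LYP-D3(BJ)/def2-SVP, with the harmonic frequencies from there; zero-point-corrected means that the zero-point energy of the harmonic vibrations is added to the electronic energy.

In electronic energy the calculation gives 6.7 kcal/mol for the methoxy member and 16.7 kcal/mol for the cyanomethyl member; the gap is 10.0 kcal/mol, and the lower barrier is the methoxy member's.

The barriers in the zero-point-corrected energy are 7.3 kcal/mol for the methoxy member and 17.2 kcal/mol for the cyanomethyl member; the methoxy member's is the lower by 9.9 kcal/mol.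

The barriers move by +0.6 kcal/mol for the methoxy member and by +0.5 kcal/mol for the cyanomethyl member between electronic energy and the zero-point-corrected energy; the gap, the cyanomethyl member's barrier less the methoxy member's, goes from +10.0 kcal/mol to +9.9 kcal/mol: a move of 0.1 kcal/mol.

Among 60 counted pairs that 53 reactions of the class form, a barrier's move has a median size of 0.4 kcal/mol, a gap's move one of 0.2 kcal/mol, and eight of ten gaps move by no more than 0.4 kcal/mol; the order that is called in electronic energy, in 50 pairs, stands in the zero-point-corrected energy in 47, is turned round in none and is too close to call in 3; the count holds this pair too.

Should a further pair of this class come up, carry the gap over from electronic energy to the zero-point-corrected energy unchanged and allow 0.4 kcal/mol, which covers eight cases of ten; a single barrier is another matter: its median move, 0.4 kcal/mol, is at least twice the gap's, 0.2 kcal/mol; these numbers leave aside how near the harmonic treatment comes to the truth.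

This pair's own move of the gap, 0.1 kcal/mol, lies within the 0.4 kcal/mol of eight in ten; the methoxy member has the lower barrier in electronic energy and in the zero-point-corrected energy alike: the order holds.

How often such an estimate holds was counted on some computed cases of the class; for further cases it may hold less often.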